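`CC(=O)O/[CH:2]=[CH:1]/[CH:6]=[CH2:8].C[C:3](c1ccccc1)=[S:9]`

An acetoxy group sits directly on C2 of the diene `CC(=O)O/[CH:2]=[CH:1]/[CH:6]=[CH2:8]`, joined through its oxygen, while C8 at the other end of the diene is a methylene end that carries hydrogen alone. The partner `C[C:3](c1ccccc1)=[S:9]` is a thiocarbonyl compound: C3 bears a methyl group and a phenyl ring and is double-bonded to S9. The reaction as drawn is `CC(=O)O/[CH:2]=[CH:1]/[CH:6]=[CH2:8].C[C:3](c1ccccc1)=[S:9]>>CC(=O)O[C@H:2]1[CH:1]=[CH:6][CH2:8][S:9][C@:3]1(C)c1ccccc1`. The step drawn here, read from left to right, is a hetero-Diels-Alder reaction of a diene with a thiocarbonyl compound.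

In the diene, the double bonds are C2-C1 and C6-C8, and C1-C6 is the single bond between them. Two bonds form: C2-C3 joins the carbon with the acetoxy group to the carbon with the methyl and phenyl groups, and C8-S9 joins the methylene end to sulfur. C3-S9 drops to a single bond, as do C2-C1 and C6-C8, and C1-C6 rises to a double bond. At the saddle point the reacting atoms form a ring of six atoms, and this transition state is exo, with phenyl as the reference group. The new ring of the product `CC(=O)O[C@H:2]1[CH:1]=[CH:6][CH2:8][S:9][C@:3]1(C)c1ccccc1` has six members, five carbons and one sulfur. C2 and C3 are neighbours in that ring and are both stereocentres as drawn: C2 bears the acetoxy group and a hydrogen, C3 the methyl and phenyl groups.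

Counted from the separated molecules: electronic energies, gas phase, geometries from B3LYP-D3(BJ)/def2-SVP throughout. This step's barrier is 3.2 kcal/mol at B3LYP-D3(BJ)/def2-SVP and 7.6 kcal/mol at B3LYP-D3(BJ)/def2-TZVP: it moves by +4.4 kcal/mol. The moves of 148 steps computed alike in its class have the median +3.6 kcal/mol; between +2.6 kcal/mol and +4.5 kcal/mol fall eight of ten moves: this step lies inside that span. On a next step computed alike the B3LYP-D3(BJ)/def2-SVP barrier and the class's median together estimate the barrier that B3LYP-D3(BJ)/def2-TZVP would give, allowance 1.0 kcal/mol: of the steps counted, eight of ten or more bear that out. Left as they are, this step's two barriers are 4.4 kcal/mol apart; the class's median added gives a sum of 6.8 kcal/mol, 0.8 kcal/mol away: within the allowance. This step is one of the 148 steps counted.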